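I have this reaction, `O=[C:7]=[CH2:8].CC=[C:3]=[O:5]>>C/C=[C:3]1/[CH2:8][C:7](=O)[O:5]1`: which bonds change, and how high is the barrier?

Two bonds have to form, C8-C3 and C7-O5. Nothing breaks outright, but C8-C7 drops to a single bond and C3-O5 drops to a single bond. Every atom of the two starting molecules stays in the product: five carbons, two oxygens and six hydrogens.

Now read the two reactants. In `O=[C:7]=[CH2:8]`, the central carbon C7 carries two double bonds, one to an unlabelled oxygen and one to the methylene carbon C8. In `CC=[C:3]=[O:5]`, the central carbon C3 also carries two double bonds, one to the oxygen O5 and one to a carbon that bears a methyl group and a hydrogen. So each molecule is a chain of two adjacent double bonds, and each has a central carbon.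

Next, trace the connections. The methylene carbon C8 attaches to the central carbon C3, and the oxygen O5 attaches to the central carbon C7. Walk around the new connections: C3 is joined to C8, C8 to C7, C7 to O5, and O5 to C3, so a ring closes. The ring of `C/C=C1/CC(=O)O1` has four atoms, three carbons and one oxygen.

Then check each ring atom as drawn. C7 keeps its unlabelled oxygen as a carbonyl oxygen outside the ring, and it now has single bonds to C8 and O5, so the ring holds an ester group. C3 keeps its double bond to the carbon with the methyl group, and that double bond lies outside the ring. C8 is a ring methylene with its two hydrogens.

Energies are electronic, at B3LYP-D3(BJ)/def2-SVP; the barrier is counted from the complex of the two partners; each number in a solvent rests on single points at the gas-phase geometries and is set against the gas phase; 0.5 kcal/mol or less counts as about the same. The calculation gives this step a barrier of 22.9 kcal/mol in the gas phase. The conductor-like model lowers the barrier by 7.1 kcal/mol in acetonitrile and lowers it by 3.7 kcal/mol in toluene. SMD lowers the barrier by 7.5 kcal/mol in acetonitrile and lowers it by 3.6 kcal/mol in toluene. For each solvent the two continuum models, the conductor-like one and SMD, give barriers within 0.5 kcal/mol of each other. By charge is meant the IAO charge. C8 is the methylene carbon and C7 the central carbon of `[CH2:8]=[C:7]=O`, C3 is the central carbon and O5 the oxygen of `CC=[C:3]=[O:5]`; C8-C3 and C7-O5 form, C8-C7 drops to a single bond and C3-O5 drops to a single bond. The labelled atoms bear about as much charge, whatever its sign, at the transition state as at the reactant end of the path. Take 100 steps computed alike whose labelled atoms bear about as much charge, signs aside, at the transition state: acetonitrile in the conductor-like model lowers the barrier in 51 of them, leaves it about the same in 33 and raises it in 16; this step is among the 51 with the lower barrier; in SMD acetonitrile lowers this step's barrier.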